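What is the barrier of this ring closure at each level of theory on hand, and by how much does the number shift from one level to another?

The step is written `CC[N:2](C)/[CH:5]=[CH:1]\C(N)=O>>CC[N@@+:2]1(C)[C@@H:1](C(N)=O)[CH-:5]1`. N2 carries an ethyl group and a methyl group and is bonded to C5. C5 is joined by a double bond to C1, and C1 bears the primary amide group; C5 and C1 each have one hydrogen. As drawn, the new bond N2-C1 forms and C5-C1 drops to a single bond. The product has a ring of three atoms, N2, C1 and C5, with a formal positive charge on N2 and a formal negative charge on C5, whereas the reactant has no formal charges. At the saddle point the reacting atoms form a ring of three atoms.

The saddle point and the minima on both sides were optimised at B3LYP-D3(BJ)/def2-SVP, and every other level is a single point on those geometries. How high is the barrier at the level of the geometries? What does each single point give?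

Unless something else is named, an energy here is an electronic energy at B3LYP-D3(BJ)/def2-SVP in the gas phase, and a barrier is counted from the minimum at the reactant end of the path. The ring closure has a barrier in electronic energy above the minimum at the reactant end of the path at B3LYP-D3(BJ)/def2-SVP in the gas phase that comes to 86.5 kcal/mol. The first single point gives a barrier in electronic energy above the minimum at the reactant end of the path at M06-2X/def2-TZVP//B3LYP-D3(BJ)/def2-SVP in the gas phase that comes to 84.5 kcal/mol. The second single point gives a barrier in electronic energy above the minimum at the reactant end of the path at ωB97M-V/def2-TZVP//B3LYP-D3(BJ)/def2-SVP in the gas phase that comes to 83.5 kcal/mol.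

Now the other end of the path, the ring as drawn in the product. The closure comes with a reaction energy of 62.5 kcal/mol in electronic energy between the minima at the two ends of the path at B3LYP-D3(BJ)/def2-SVP in the gas phase. The first single point gives a reaction energy of 54.5 kcal/mol in electronic energy between the minima at the two ends of the path at M06-2X/def2-TZVP//B3LYP-D3(BJ)/def2-SVP in the gas phase. The second single point gives a reaction energy of 55.1 kcal/mol in electronic energy between the minima at the two ends of the path at ωB97M-V/def2-TZVP//B3LYP-D3(BJ)/def2-SVP in the gas phase.

That leaves the second half of the question: how large is each shift in the barrier, measured from the level of the geometries? Going from B3LYP-D3(BJ)/def2-SVP to M06-2X/def2-TZVP//B3LYP-D3(BJ)/def2-SVP, in electronic energy in the gas phase, lowers the barrier, counted from the minimum at the reactant end of the path, by 2.0 kcal/mol. For the remaining single point, going from B3LYP-D3(BJ)/def2-SVP to ωB97M-V/def2-TZVP//B3LYP-D3(BJ)/def2-SVP, in electronic energy in the gas phase, lowers the barrier, counted from the minimum at the reactant end of the path, by 3.0 kcal/mol.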